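Take the reaction as drawn, and begin with what sits on and next to the reacting atoms: `Br[C:1]([CH:5]=[CH2:6])=[CH2:4].FC[CH:8]=[O:7]>>FC[C@@H:8]1[CH2:6][CH:5]=[C:1](Br)[CH2:4][O:7]1`. Where is the bromine? It stands on C1, right next to the methylene end C4. The other methylene end, C6, is joined to C5, which carries one hydrogen. And the aldehyde? Its carbon, C8, carries a fluoromethyl group and is double-bonded to the oxygen O7.

Which bonds must change? Two new bonds close the ring of the product: C6-C8 forms and C4-O7 forms. In the same step C1-C4 drops to a single bond, C6-C5 drops to a single bond, C8-O7 drops to a single bond, and C5-C1 rises to a double bond. As drawn, from left to right, this step is a hetero-Diels-Alder reaction of a diene with a heterodienophile.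

Where do the geometries come from? The saddle point and the minima on both sides were optimised at B3LYP-D3(BJ)/def2-SVP, and every other level is a single point on those geometries. You now have two open questions. How high is the barrier at each level? And how far does each single point lie from the geometry's own level?

Now for the heights, with one convention: unless something else is named, an energy here is an electronic energy at B3LYP-D3(BJ)/def2-SVP in the gas phase and a barrier is counted from the separated molecules. The path computed for this step runs through the exo saddle point, though the endo one is lower in energy. For the geometry's own level, the calculation gives a barrier of 19.2 kcal/mol at B3LYP-D3(BJ)/def2-SVP in the gas phase, in electronic energy, above the separated molecules. The next level brings a barrier of 24.2 kcal/mol at B3LYP/6-31G(d)//B3LYP-D3(BJ)/def2-SVP in the gas phase, in electronic energy, above the separated molecules. A further single point yields a barrier of 20.8 kcal/mol at M06-2X/6-31G(d)//B3LYP-D3(BJ)/def2-SVP in the gas phase, in electronic energy, above the separated molecules. Then you meet a barrier of 25.0 kcal/mol at M06-2X/def2-TZVP//B3LYP-D3(BJ)/def2-SVP in the gas phase, in electronic energy, above the separated molecules. After that comes a barrier of 17.6 kcal/mol at PBE0-D3(BJ)/def2-SVP//B3LYP-D3(BJ)/def2-SVP in the gas phase, in electronic energy, above the separated molecules. The series closes with a barrier of 22.9 kcal/mol at ωB97X-D/def2-SVP//B3LYP-D3(BJ)/def2-SVP in the gas phase, in electronic energy, above the separated molecules.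

What about the two ends of the step? You begin with a -31.2 kcal/mol reaction energy at B3LYP-D3(BJ)/def2-SVP in the gas phase, in electronic energy, between the separate, relaxed molecules of the two sides. Then comes a -26.3 kcal/mol reaction energy at B3LYP/6-31G(d)//B3LYP-D3(BJ)/def2-SVP in the gas phase, in electronic energy, between the separate, relaxed molecules of the two sides. Next stands a -37.8 kcal/mol reaction energy at M06-2X/6-31G(d)//B3LYP-D3(BJ)/def2-SVP in the gas phase, in electronic energy, between the separate, relaxed molecules of the two sides. The following single point has a -31.8 kcal/mol reaction energy at M06-2X/def2-TZVP//B3LYP-D3(BJ)/def2-SVP in the gas phase, in electronic energy, between the separate, relaxed molecules of the two sides. After it you find a -39.7 kcal/mol reaction energy at PBE0-D3(BJ)/def2-SVP//B3LYP-D3(BJ)/def2-SVP in the gas phase, in electronic energy, between the separate, relaxed molecules of the two sides. The series ends on a -36.6 kcal/mol reaction energy at ωB97X-D/def2-SVP//B3LYP-D3(BJ)/def2-SVP in the gas phase, in electronic energy, between the separate, relaxed molecules of the two sides.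

Now go back to the barriers and take the second question, level by level, in the order you have just used. With B3LYP-D3(BJ)/def2-SVP as the reference, B3LYP/6-31G(d)//B3LYP-D3(BJ)/def2-SVP gives a barrier, counted from the separated molecules, that is 5.0 kcal/mol higher, in electronic energy in the gas phase. Next, with B3LYP-D3(BJ)/def2-SVP as the reference, M06-2X/6-31G(d)//B3LYP-D3(BJ)/def2-SVP gives a barrier, counted from the separated molecules, that is 1.6 kcal/mol higher, in electronic energy in the gas phase. Then, with B3LYP-D3(BJ)/def2-SVP as the reference, M06-2X/def2-TZVP//B3LYP-D3(BJ)/def2-SVP gives a barrier, counted from the separated molecules, that is 5.8 kcal/mol higher, in electronic energy in the gas phase. For the level after that, with B3LYP-D3(BJ)/def2-SVP as the reference, PBE0-D3(BJ)/def2-SVP//B3LYP-D3(BJ)/def2-SVP gives a barrier, counted from the separated molecules, that is 1.6 kcal/mol lower, in electronic energy in the gas phase. Finally, with B3LYP-D3(BJ)/def2-SVP as the reference, ωB97X-D/def2-SVP//B3LYP-D3(BJ)/def2-SVP gives a barrier, counted from the separated molecules, that is 3.7 kcal/mol higher, in electronic energy in the gas phase.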